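`O=C1[C@@H]2[CH2:1][C@@H:2]2[O:7]1`

The carbon C2 in the reaction `O=C1[C@@H]2[CH2:1][C@@H:2]2[O:7]1>>O=C1[C@H]([CH3:1])[C-:2]=[O+:7]1` carries the hydrogen H2 and the oxygen O7, and its neighbour C1 is a methylene group. The class of this step gathers steps that start from one molecule, drawn from two public data sets and recomputed at one level, in each of which, as here, a carbon-hydrogen bond forms, a carbon-carbon bond breaks, a carbon-hydrogen bond breaks and a carbon-oxygen single bond becomes a double bond. The class takes in which changing bonds share an atom and leaves out all else in a structure; in size the members go up to 10 non-hydrogen atoms. The reactant is a bicyclic lactone. A four-membered ring of the carbonyl carbon, O7, C2 and a methine carbon shares the bond between C2 and that methine carbon with a three-membered ring, which C1 closes. O7 is the ring oxygen of the ester group and links C2 to the carbonyl carbon. The reactant bears no formal charge. C2-H2 breaks and C1-H2 forms, which places H2 on C1. C2-C1 breaks in the same step, and the three-membered ring is lost. O7-C2 rises to a double bond. New in the product is a methyl group on the methine carbon, made up of C1 with its three hydrogens, and a ring carbon C2 that bears no hydrogen: its bonds run to the methine carbon and, doubly, to O7, with a formal negative charge on C2 and a formal positive charge on O7. In this class one molecule passes through the saddle point; its barriers here are measured from the minimum at the reactant end of the path, at B3LYP-D3(BJ)/def2-SVP, gas phase, on that level's own geometries and harmonic frequencies. Vibrations keep half a quantum each even at absolute zero: the zero-point energy; its change on the way to the saddle point goes into the barrier. The electronic barrier of this step, 59.0 kcal/mol, becomes 55.4 kcal/mol with zero-point energy: the correction amounts to -3.6 kcal/mol. The class is counted over 199 steps: their median correction is -4.3 kcal/mol, and four in five of them fall between -5.3 kcal/mol and -3.2 kcal/mol; the step told here lies inside that range. For a further step of the class: its electronic barrier less 4.3 kcal/mol, margin 1.1 kcal/mol: enough in at least four of five counted steps. Here: 54.7 kcal/mol with the median correction, 55.4 kcal/mol by the calculation: 0.7 kcal/mol apart, inside the margin.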